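Question: in the gas-phase break-up of `CCOC(C)O` into `CC=O` and `CCO` by transfer of the hydroxyl group, which bonds change, what does the saddle point look like and how high is the barrier?

The labelled reaction is `C[CH2:5][O:7][CH:2](C)[OH:3]>>C[CH:2]=[O:7].C[CH2:5][OH:3]`. In the reactant C2 carries a methyl group, a hydrogen, the hydroxyl oxygen O3 and the ether oxygen O7. C5 is the methylene carbon of the ethyl group and is bonded to O7. Between reactant and products C5-O3 forms, while C5-O7 breaks and C2-O3 breaks. C2-O7 rises to a double bond, giving the carbonyl group of the aldehyde. The hydrogen on O3 stays where it is. The reacting atoms C2, O3, C5 and O7 form a ring of four atoms at the transition state.

The forecaster reasoned that O3 would have to approach C5 from the same side as the departing O7. Such a substitution at a saturated carbon, with nothing at hand to stabilise separated charge, should be very costly in energy. The forecaster argued that O7 and the methyl group on C2 would stabilise a cation-like carbon there once the hydroxyl group departs. It therefore expected C2-O3 to be stretched to a largely broken bond at the saddle point. The forecaster thought that attack from the front at a primary carbon would leave long partial bonds on both sides of C5, so that C5-O3 should still be long. By change in bond order, the breaking of C2-O3 was expected to be further along than the forming of C5-O3.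

The saddle point and the energies are the RGD1 data set's: electronic energies at B3LYP-D3/TZVP in the gas phase, each side as the set optimised it, each molecule on its own. The set assigned the saddle point to this reaction with a trained classifier and reports no path followed from it at a DFT level. Bond orders (Wiberg, IAO basis) and IAO charges are ours, at B3LYP-D3(BJ)/def2-SVP on the set's geometries.

The optimised saddle point has 2.15 Å for C5-O3 and 2.33 Å for C5-O7 and 1.54 Å for C2-O3 at the transition state. For the forming bond, the forecast of 2.15 Å for C5-O3 is exactly the calculated value and counts as a hit. On the bond from C2 to the hydroxyl oxygen: the forecast of 2.20 Å for C2-O3 is 0.66 Å longer than the calculated value. The next question is how far each bond has come in bond order. The shares are these: C5-O7 has made 61% of its change in bond order, C5-O3 has made 36% of its change in bond order, and C2-O3 has made 23% of its change in bond order. Of the two breaking bonds, at the transition state, C5-O7 is further along than C2-O3. The blind forecast that C2-O3 would be further along than C5-O3 at the transition state has the numbers leaning against it: they put C5-O3 ahead, though not by enough on every measure for a firm call. Averaged over the ring, the three forming and breaking bonds have made 40% of their change in bond order on average at the transition state, and this is an early transition state.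

Now the energies. The calculation gives a barrier of 73.7 kcal/mol above the reactant. As to its height, the blind forecast of 90.0 kcal/mol for the barrier lies 16.3 kcal/mol over the calculated value. The two sides differ by a 10.0 kcal/mol reaction energy. For the back reaction there is a reverse barrier above the separate products that comes to 63.7 kcal/mol.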